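The forecaster had the structures, the bonds that change, the level and the medium in front of it, and it had no number from the calculation. The step as drawn is `CC[C:2](/[CH:4]=[N:1]/c1ccc(C)cc1)=[N+:5]=[N-:7]>>CC[c:2]1[cH:4][n:1](-c2ccc(C)cc2)[n:7][n:5]1`. The step drawn here, read from left to right, is a ring closure of an alpha-diazoimine to a 1,2,3-triazole. In the open form, C2 carries the ethyl group and the diazo unit, with N5 bonded to C2 and N7 at the end of the unit. C2 is also bonded to C4, the imine carbon, and C4 is double-bonded to N1, which carries the para-methylphenyl group. The one bond drawn as new is N1-N7. The drawn product holds a five-membered ring. Going round it, the atoms are C2, C4, N1, N7 and N5.

The forecaster pictured the lone pair of N1 attacking N7. It reasoned that the five atoms would close in an essentially planar way. The forecaster argued that this closure should be intrinsically easy, since the change beyond the new bond would be a redistribution of pi electrons. The forecaster reasoned that the open diazo imine would lie high in energy relative to the ring, so the step should be strongly downhill. The transition state should then resemble the reactant, with N1 and N7 still well apart. Rotation about C4-C2 and some bending of the diazo unit should be all that the closure would need, and that bending should cost little. The forecaster judged the net effect of the para-methylphenyl group on the barrier to be small. The ethyl group was thought to leave the approach unhindered. The forecaster concluded that the barrier would be low, that the forming bond would still be long at the transition state and that the transition state would be early.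

Now the calculation. The setting, unless another is named: electronic energy with zero-point energy, ωB97M-V/def2-TZVP//B3LYP-D3(BJ)/def2-SVP, the gas phase, with a barrier measured from the minimum at the reactant end of the path. The climb to the saddle point comes out as a barrier of 8.8 kcal/mol above the minimum at the reactant end of the path, in electronic energy with zero-point energy at ωB97M-V/def2-TZVP//B3LYP-D3(BJ)/def2-SVP in the gas phase. The blind forecast of 9.0 kcal/mol for the barrier in electronic energy with zero-point energy above the minimum at the reactant end of the path at ωB97M-V/def2-TZVP//B3LYP-D3(BJ)/def2-SVP in the gas phase proved 0.2 kcal/mol too high, which counts as a hit. Across the whole step stands a reaction energy that comes to -24.2 kcal/mol between the minima at the two ends of the path, in electronic energy with zero-point energy at ωB97M-V/def2-TZVP//B3LYP-D3(BJ)/def2-SVP in the gas phase.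

The geometry of the new bond comes next. The optimised structures have an N1-N7 distance of 1.35 Å at the product end of the path and an N1-N7 distance of 2.31 Å at the transition state. The forecast of 2.10 Å for N1-N7 proved 0.21 Å too short.

The electronic structure of the saddle region needs one definition: by bond order is meant the Wiberg bond order in the IAO basis, by charge the IAO charge, at B3LYP-D3(BJ)/def2-SVP. The attacking nitrogen carries -0.30 e on N1 at the reactant end of the path beside -0.27 e on N1 at the transition state. The terminal nitrogen of the diazo unit carries -0.09 e on N7 at the reactant end of the path beside -0.04 e on N7 at the transition state. Along the chain that becomes the ring, the calculation has a bond order of 1.22 for C4-C2, a bond order of 1.64 for N1-C4 and a bond order of 2.22 for N5-N7. The new bond shows a bond order of 0.29 for N1-N7, and N1-N7 has made 19% of its change in bond order. On the position of the saddle point along the path, the blind forecast that the transition state would be early holds: the transition state is early.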